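To the forecaster the first thing to look at would be the four-membered lactam ring. The step as drawn is `COc1ccc([N:6]2[CH2:9][CH2:7][C:3]2=O)cc1>>COc1ccc([N:6]=[C:3]=O)cc1.[CH2:9]=[CH2:7]`. The step drawn here, read from left to right, is a [2+2] cycloreversion of a beta-lactam to an alkene and an isocyanate.

Walk round the ring from the nitrogen: N6 is joined to C9, C9 to C7, C7 to the carbonyl carbon C3, and C3 back to N6. The atoms C7 and C9 are both methylene carbons. N6 also carries the aryl ring, with its methoxy group at the far end. Across the arrow, C7-C3 breaks and C9-N6 breaks. C7-C9 rises to a double bond and N6-C3 rises to a double bond. One ring gives two molecules: ethylene from C7 and C9, and the aryl isocyanate from everything else. The aryl ring and its methoxy group stay on N6, and the carbonyl oxygen stays on C3. A reader with only these drawings has to reason from here.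

The forecaster reasoned that the two ring bonds should go in one event, with both new double bonds building up as they lengthen. It thought the arrangement on so small a ring would give poor orbital overlap. The forecaster concluded that the barrier would have to pay for that poor overlap. The forecaster argued that the nitrogen lone pair should help by flowing toward C3 as C9-N6 stretches. It reasoned that the aryl group on nitrogen could spread the developing charge and take something off the barrier. The forecaster inferred that this help should leave C9-N6 stretched further than C7-C3. Both bonds were expected to be strongly stretched at the saddle point. The forecaster concluded that the transition state should be central, since the new double bonds would still be unfinished with the single bonds stretched so far.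

How high is the climb? What follows is electronic energy at ωB97M-V/def2-TZVP on geometries from B3LYP-D3(BJ)/def2-SVP in the gas phase wherever nothing else is named, with each barrier counted from the minimum at the reactant end of the path. Between the ring and the two fragments, the calculation arrives at a reaction energy in electronic energy between the minima at the two ends of the path at ωB97M-V/def2-TZVP//B3LYP-D3(BJ)/def2-SVP in the gas phase that comes to 18.7 kcal/mol. The climb itself comes out as a barrier of 60.5 kcal/mol in electronic energy above the minimum at the reactant end of the path at ωB97M-V/def2-TZVP//B3LYP-D3(BJ)/def2-SVP in the gas phase. The blind forecast of 56.0 kcal/mol for the barrier in electronic energy above the minimum at the reactant end of the path at ωB97M-V/def2-TZVP//B3LYP-D3(BJ)/def2-SVP in the gas phase came out 4.5 kcal/mol too low.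

What does the ring look like in the optimised structures? Take the carbon-carbon bond to the carbonyl group. The computed path has a C7-C3 distance of 1.54 Å at the reactant end of the path, and then a C7-C3 distance of 1.69 Å at the transition state. The forecast of 2.05 Å for C7-C3 came out 0.36 Å too long.

Next comes the bond that joins the methylene carbon to the nitrogen. Here the path has a C9-N6 distance of 1.47 Å at the reactant end of the path, and then a C9-N6 distance of 2.42 Å at the transition state. The forecast of 2.15 Å for C9-N6 came out 0.27 Å too short.

Distances are one measure, and bond orders tell how much of each bond remains. Bond orders are Wiberg bond orders in the IAO basis and charges are IAO charges, at B3LYP-D3(BJ)/def2-SVP. For the two ring bonds that break, the calculation reports a C7-C3 bond order of 0.66 at the transition state and a C9-N6 bond order of 0.21. The pair on the way to double bonds carries a C7-C9 bond order of 1.27 and an N6-C3 bond order of 1.35.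

Charges are the next thing to check, atom by atom around the ring. Start with the nitrogen, where the calculation has N6 with a charge of -0.16 e at the reactant end of the path and N6 with a charge of -0.38 e at the transition state. The carbonyl carbon has C3 with a charge of 0.42 e at the reactant end of the path and C3 with a charge of 0.42 e at the transition state. The methylene carbon on the carbonyl side has C7 with a charge of -0.31 e at the reactant end of the path and C7 with a charge of -0.28 e at the transition state. Its neighbour on the nitrogen side has C9 with a charge of -0.13 e at the reactant end of the path and C9 with a charge of -0.13 e at the transition state.

Which of the two breaking bonds has gone further? C7-C3 stands at 30% of its change in bond order, while C9-N6 stands at 79% of its change in bond order. Along the path C7-C3 lags behind C9-N6. For the pair as a whole, the two breaking bonds have made 54% of their change in bond order on average at the transition state, and the calculation adds a synchronicity of 0.55 at the transition state. The path has a single stage.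

Where, then, does the saddle point lie between the ring and the fragments? The blind forecast that the transition state would be central holds: the saddle point is central.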